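How far apart do the two barriers of this pyrone and alkene step lie, and what margin do I keep for a further step of its class?

Take the drawing first, with the groups on and next to the reacting atoms: `O=c1o[cH:9][cH:1][cH:3][cH:4]1.Clc1cccc([CH:5]=[CH2:7])c1>>O=C1O[C@@H:9]2[CH:1]=[CH:3][C@H:4]1[C@@H:5](c1cccc(Cl)c1)[CH2:7]2`. In the pyrone, C9 carries the ring oxygen and C4 is bonded to the ring carbonyl carbon, and each of the two bears one hydrogen. In the alkene, C5 carries a chlorophenyl group and one hydrogen, with the chlorine meta to that attachment, while C7 is a methylene end.

The step drawn here, read from left to right, is a Diels-Alder reaction of a 2-pyrone with an alkene.

The pyrone is a six-membered ring of five carbons and one oxygen, drawn with one double bond at C1-C9 and another at C4-C3. The alkene has its double bond at C5-C7. Two bonds form: C4-C5 joins the carbon next to the carbonyl group to the carbon that bears the chlorophenyl group, and C9-C7 joins the carbon next to the ring oxygen to the methylene end. C1-C9 drops to a single bond, C4-C3 drops to a single bond and C5-C7 drops to a single bond, while C3-C1 rises to a double bond.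

The product holds a new six-membered ring of carbons, C9, C1, C3, C4, C5 and C7, with the ester group as a bridge between C4 and C9. C4, C5 and C9 are drawn as stereocentres, and C7 is now a ring methylene.

Measured from the separated molecules, the two barriers share one level, B3LYP-D3(BJ)/def2-SVP, which also gave geometries and harmonic frequencies; each gas counts as ideal, 1 atm, 298.15 K; in this class two molecules meet at the saddle point. To the electronic barrier are added the changes in zero-point energy and thermal enthalpy and the entropy term, which is minus the temperature times the change in entropy. This step's barrier goes from 13.2 kcal/mol in electronic energy to 28.2 kcal/mol in free energy: by +15.0 kcal/mol. At the saddle point the two partners travel and tumble as one body; the free motion that is lost shows in the entropy term, +14.2 kcal/mol by itself. +15.5 kcal/mol is the median correction over 180 of the class's steps, and +14.8 kcal/mol to +16.3 kcal/mol holds four in five of them; the step told here lies inside that range. To estimate a further step of this class, add 15.5 kcal/mol to its electronic barrier and expect to be within 0.8 kcal/mol, as for at least four in five counted steps. For this step the sum is 28.7 kcal/mol, the computed barrier 28.2 kcal/mol: a gap of 0.5 kcal/mol, inside the margin.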